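In `CC(=O)[N-:3][N+:8](C)=[CH2:6]` an acetyl group sits on N3, which carries the negative formal charge, and a methyl group sits on N8, which carries the positive one; C6 is a methylene end, double-bonded to N8. In `C[C:2]#[C:7]Br` each alkyne carbon bears one substituent: a methyl group on C2 and a bromine atom on C7. The product is `CC(=O)[N:3]1[N:8](C)[CH2:6][C:2](C)=[C:7]1Br`. As drawn, from left to right, this step is a 1,3-dipolar cycloaddition of an azomethine imine to an alkyne.

Two bonds form: C6-C2 joins the methylene carbon to the methyl-bearing alkyne carbon, and N3-C7 joins the acetyl-bearing nitrogen to the bromine-bearing alkyne carbon. C6-N8 drops to a single bond. C2-C7, a triple bond in the alkyne, is a double bond in the product. Neither nitrogen carries a formal charge in the product. C7 there holds both N3 and the bromine atom, and C6 stands between N8 and C2. The product has a five-membered ring made up of N3, N8, C6, C2 and C7.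

One level serves throughout, B3LYP-D3(BJ)/def2-SVP, and the energies are electronic; as its zero a barrier has the separated molecules; the geometries are those optimised in the gas phase, and a solvent model enters by single-point energies on them. This step has a barrier of 8.6 kcal/mol in the gas phase and one of 9.6 kcal/mol in a conductor-like polarizable continuum model of toluene, and the shift is +1.0 kcal/mol. Taking the 187 counted steps of the class together, the same change of medium shifts the barrier by +1.7 kcal/mol in the median, and by +1.0 kcal/mol to +3.0 kcal/mol in eight of ten; this step, itself counted, lies at the lower edge of that span. For a further step that belongs to this class, its barrier in the gas phase plus 1.7 kcal/mol stands for the one in the conductor-like model of toluene; the margin that goes with the estimate is 1.3 kcal/mol (so far does the span reach from its median); what the margin covers is the shift's spread among the counted steps, not a model's error; more than half of the median shift is margin here (1.3 kcal/mol of 1.7 kcal/mol): the direction carries to a further step, the size much less so. This step's barrier by the rule is 8.6 kcal/mol plus 1.7 kcal/mol, which is 10.3 kcal/mol, and the calculation in the conductor-like model of toluene has 9.6 kcal/mol; the gap, 0.7 kcal/mol, lies inside the margin; without the 1.7 kcal/mol of the rule the gap is 1.0 kcal/mol.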